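`COC(=O)[C:7]1=[C:3](C(F)(F)F)[CH2:9][S:6](=O)(=O)[CH2:1]1>>COC(=O)[C:7]([C:3](C(F)(F)F)=[CH2:9])=[CH2:1].O=[S:6]=O`

`CCC[C:7]1=[C:3](C(F)(F)F)[CH2:9][S:6](=O)(=O)[CH2:1]1>>CCC[C:7]([C:3](C(F)(F)F)=[CH2:9])=[CH2:1].O=[S:6]=O`

Each of the two reactions drawn here, read from left to right, is a cheletropic loss of sulfur dioxide from a 3-sulfolene to a diene.

The one difference between the two drawings is the group on C7: a methoxycarbonyl group, joined through its carbonyl carbon, in the methoxycarbonyl member, and a straight propyl chain, joined through its end carbon, in the propyl member. Everything else in the two reactants is the same. Each is a five-membered ring of four carbons and one sulfur, and the sulfur carries two oxygens. Going round the ring: S6, then the methylene carbon C1, then C7, then C3, then the methylene carbon C9, and back to S6. C7 and C3 share the ring's double bond, and C3 carries a trifluoromethyl group in both members. Two bonds break, C9-S6 and C1-S6. In the carbon frame, C9-C3 rises to a double bond, C7-C1 rises to a double bond, and C3-C7 drops to a single bond. The varied group sits on C7, which has no bond to S6 and keeps its three neighbours. C7 stands next to C1, one of the two carbons that part from S6, and its own bonds to C1 and C3 are two of those that change order. The products are sulfur dioxide and an open-chain diene whose backbone runs C1, C7, C3, C9, with methylene carbons at both ends, the varied group on C7 and the trifluoromethyl group on C3.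

The kind of energy and the medium stay the same throughout: electronic energy, in the gas phase; no lower barrier is named where the two lie within 1.0 kcal/mol; one set of geometries, from B3LYP-D3(BJ)/def2-SVP, serves both levels; the two barriers have one kind of zero: the reactant at its lowest located minimum.

At B3LYP/def2-SVP the calculation gives 19.9 kcal/mol for the methoxycarbonyl member and 20.5 kcal/mol for the propyl member; the gap, 0.6 kcal/mol, is too close to call.

For the methoxycarbonyl member the barrier at B3LYP-D3(BJ)/def2-SVP is 19.7 kcal/mol, for the propyl member it is 21.3 kcal/mol; the gap is 1.6 kcal/mol, and the lower barrier is the methoxycarbonyl member's.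

The methoxycarbonyl member's barrier moves by -0.2 kcal/mol from B3LYP/def2-SVP to B3LYP-D3(BJ)/def2-SVP, the propyl member's by +0.8 kcal/mol; the propyl member's barrier less the methoxycarbonyl member's makes a gap of +0.6 kcal/mol before the change and of +1.6 kcal/mol after, a move of 1.0 kcal/mol.

For the 397 pairs counted in this class, which 293 reactions make up, the sizes of the moves have these medians: 0.7 kcal/mol for a barrier, 0.5 kcal/mol for a gap; for eight of ten gaps the move is 1.1 kcal/mol or less; of the 246 pairs whose gap is called at B3LYP/def2-SVP, the order is kept at B3LYP-D3(BJ)/def2-SVP by 192, turned round by none and too close to call for 54; this pair is among those counted.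

Where a further pair of the class comes in, what the gap is at B3LYP/def2-SVP serves as the estimate at B3LYP-D3(BJ)/def2-SVP, and 1.1 kcal/mol is what eight of ten keep within; against a gap's 0.5 kcal/mol, a barrier's own median move is 0.7 kcal/mol: more, but not twice as much; the 1.1 kcal/mol comes from the spread of the gaps' moves and holds nothing of the error of either level.

The gap of this pair moves by 1.0 kcal/mol, which lies within the 1.1 kcal/mol of eight in ten; at B3LYP/def2-SVP the two are too close to call; at B3LYP-D3(BJ)/def2-SVP the methoxycarbonyl member has the lower barrier.

How often such an estimate holds was counted on some computed cases of the class; for further cases it may hold less often.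

B3LYP-D3(BJ)/def2-SVP puts the barriers too low: on the same geometries ωB97M-V/def2-TZVP gives 33.2 kcal/mol for the methoxycarbonyl member and 35.0 kcal/mol for the propyl member.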